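`CC(C)[C@@H:8]([CH:2]=[CH2:7])[O:1][C:3]#[N:5]`

Three groups and a hydrogen sit on C8 in the reaction as drawn, `CC(C)[C@@H:8]([CH:2]=[CH2:7])[O:1][C:3]#[N:5]>>CC(C)/[CH:8]=[CH:2]\[CH2:7][N:5]=[C:3]=[O:1]`: an isopropyl group, a vinyl group made up of C2 and C7, and the cyanate oxygen O1. As drawn, from left to right, this step is a [3,3]-sigmatropic rearrangement of an allylic cyanate or thiocyanate to an isocyanate or isothiocyanate. The reactant is an open-chain molecule, and C8, with its four different substituents, is a stereocentre. O1 joins C8 to the cyano group, whose carbon C3 is triply bonded to N5, and N5 stands at the end of the chain with nothing further on it. C3 bears no hydrogen. Next to C8, the vinyl carbon C2 bears one hydrogen and is doubly bonded to C7, a terminal methylene carbon with two hydrogens. The isopropyl group stands outside the reacting atoms and remains on C8. Reading along the chain gives the sequence N5, C3, O1, C8, C2, C7, and the two ends of this sequence, N5 and C7, are the atoms that become bonded. At the saddle point these six reacting atoms form a ring. The N5-C7 bond forms and the O1-C8 bond breaks. Four further bonds change order. C3-O1 rises to a double bond, and N5-C3 drops from a triple to a double bond. C8-C2 rises to a double bond, and C2-C7 drops to a single bond. The product is an isocyanate: N5 now bears the methylene C7, and C3 stands between N5 and O1 with a double bond to each. C8 is now an alkene carbon carrying the isopropyl group and one hydrogen, so its stereocentre is gone, and as drawn the isopropyl group and C7 stand cis across the C8-C2 double bond. Barriers from the reactant at its lowest located minimum, in electronic energy, in the gas phase, on geometries optimised at B3LYP-D3(BJ)/def2-SVP. Between B3LYP/def2-SVP and B3LYP-D3(BJ)/def2-SVP this step's barrier moves by -2.4 kcal/mol: from 17.5 kcal/mol to 15.1 kcal/mol. Its class, 165 steps computed alike, has a median of -1.8 kcal/mol for that change, with eight of ten from -2.7 kcal/mol to -0.8 kcal/mol: this step lies inside that span. What to allow for on a next step of this class computed alike: 1.0 kcal/mol around the barrier at B3LYP/def2-SVP with the class's median added, as in eight of ten or more of these steps. On this step itself 17.5 kcal/mol with the median added gives 15.7 kcal/mol, 0.6 kcal/mol from the 15.1 kcal/mol at B3LYP-D3(BJ)/def2-SVP: within that allowance.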